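Reading `FC(F)[C:2]#[N+:9][S-:6].C/[CH:3]=[N:8]/c1ccc([N+](=O)[O-])cc1>>C[C@H:3]1[C:2](C(F)F)=[N:9][S:6][N:8]1c1ccc([N+](=O)[O-])cc1`, two bonds have to be made, C2-C3 and S6-N8, and none has to break. As drawn, from left to right, this step is a 1,3-dipolar cycloaddition of a nitrile sulfide to an imine. This way round is one of two ways in which these two partners could add; calculation alone does not settle which way such partners take in an experiment.

Who brings what? Here partner A is `FC(F)[C:2]#[N+:9][S-:6]`, which bears C2, S6 and N9, and partner B is `C/[CH:3]=[N:8]/c1ccc([N+](=O)[O-])cc1`, which bears C3 and N8. C2 carries the difluoromethyl group, C3 carries a methyl group and a hydrogen, and N8 carries the nitrophenyl ring. N9 links C2 to S6 and stands between them in the product, which is a five-membered ring. C2-N9 is drawn triple in partner A and double in the product, and C3-N8 drops to a single bond. Three questions are open: does an intermediate lie on the path, how far has each new bond come at the transition state, and which partner gives electrons?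

Does the path stop at an intermediate on its way to the ring? In the calculation, the path runs in one stage.

How long are the new bonds at the saddle point? The optimised structure has lengths of 2.03 Å for C2-C3 and 2.79 Å for S6-N8 at the transition state. The ring closes with a C2-C3 distance of 1.52 Å at the product end of the path and an S6-N8 distance of 1.76 Å.

How far has each bond come in electronic terms? Charges are IAO charges and bond orders are Wiberg bond orders in the IAO basis, at B3LYP-D3(BJ)/def2-SVP. C2-C3 has made 40% of its change in bond order at the transition state, and S6-N8 has made 25% of its change in bond order. C2-C3 is further along than S6-N8 at the transition state. Where does that place the saddle point between the two ends? The two forming bonds have made 33% of their change in bond order on average at the transition state, and this is an early transition state.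

Which partner gives electrons? Partner A has given up 0.06 e of charge at the transition state, and partner B has taken up 0.06 e of charge at the transition state. The sulfur end of partner A pairs S6 with a charge of -0.02 e at the reactant end of the path with S6 with a charge of 0.15 e at the transition state.

How high is the climb? Unless something else is named, barriers are counted from the separated molecules and given in electronic energy, in the gas phase, at ωB97M-V/def2-TZVP//B3LYP-D3(BJ)/def2-SVP. The calculation gives a 13.6 kcal/mol barrier above the separated molecules, in electronic energy at ωB97M-V/def2-TZVP//B3LYP-D3(BJ)/def2-SVP in the gas phase.

Where does the step end? It closes with a reaction energy that comes to -42.5 kcal/mol between the separate, relaxed molecules of the two sides, in electronic energy at ωB97M-V/def2-TZVP//B3LYP-D3(BJ)/def2-SVP in the gas phase.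

What does it cost to bend each partner into shape? The electronic distortion energy of partner A at B3LYP-D3(BJ)/def2-SVP in the gas phase, 16.1 kcal/mol, is larger than that of partner B, 8.3 kcal/mol. What do the two partners win back from each other at the saddle point? The 16.1 kcal/mol of electronic energy to distort partner A, the 8.3 kcal/mol of electronic energy to distort partner B and the electronic interaction energy of -19.0 kcal/mol between them add up to the barrier of 5.4 kcal/mol in electronic energy above the separated molecules at B3LYP-D3(BJ)/def2-SVP in the gas phase.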